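`[CH3:8][OH:7].FC(F)[C:9](C1OCCO1)=[O:3]>>[CH2:8]=[O:7].FC(F)[C@H:9](C1OCCO1)[OH:3]`

`[CH3:8][OH:7].FC(F)[C:9](c1ccccn1)=[O:3]>>[CH2:8]=[O:7].FC(F)[C@@H:9](c1ccccn1)[OH:3]`

The two reactions drawn here belong to one class: read from left to right, each is an uncatalysed transfer of two hydrogens from an alcohol to a carbonyl group.

One swap separates the two: the group on C9. The 1,3-dioxolan-2-yl member has a saturated five-membered ring there, two oxygens and three carbons, attached through the carbon between the two oxygens. The 2-pyridyl member has a six-membered pyridine ring there, attached through the carbon next to the ring nitrogen. Either way the group is bonded directly to C9, an atom that gains a bond in the reaction. Everything else in the drawing is shared. C9 is a ketone carbon, with O3 as its carbonyl oxygen and a difluoromethyl group as its other substituent. The partner in both is methanol, with C8 as its carbon, O7 as its oxygen, H7 on O7 and H8 on C8. Two bonds break: H8-C8 and O7-H7. Two bonds form: H8-C9 and H7-O3. C8-O7 rises to a double bond, and C9-O3 drops to a single bond. The products are formaldehyde and a secondary alcohol, in which C9 holds the former H8, the hydroxyl oxygen O3, the difluoromethyl group and the swapped group.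

Both kinds of energy are computed on one set of geometries, optimised at B3LYP-D3(BJ)/def2-SVP, with the harmonic frequencies from there; at 1.0 kcal/mol or less a gap counts as too close to call; both members' barriers are counted from the separated molecules; the level B3LYP-D3(BJ)/def2-SVP and the gas phase apply to every barrier here; the zero-point-corrected energy is the electronic energy plus the zero-point energy of the harmonic vibrations.

The barriers in electronic energy are 13.3 kcal/mol for the 1,3-dioxolan-2-yl member and 21.1 kcal/mol for the 2-pyridyl member; the gap is 7.8 kcal/mol, and the lower barrier is the 1,3-dioxolan-2-yl member's.

The 1,3-dioxolan-2-yl member comes to a barrier of 10.8 kcal/mol in the zero-point-corrected energy, the 2-pyridyl member to one of 18.1 kcal/mol: the two lie 7.3 kcal/mol apart, and the 1,3-dioxolan-2-yl member has the lower barrier.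

Going from electronic energy to the zero-point-corrected energy, the barrier of the 1,3-dioxolan-2-yl member moves by -2.5 kcal/mol, that of the 2-pyridyl member by -3.0 kcal/mol; the 2-pyridyl member's barrier less the 1,3-dioxolan-2-yl member's makes a gap of +7.8 kcal/mol before the change and of +7.3 kcal/mol after, a move of 0.5 kcal/mol.

Across 250 counted pairs of 226 reactions in this class, a single barrier moves by a median of 2.5 kcal/mol, the gap of a pair by a median of 0.2 kcal/mol, signs left aside; eight of ten gaps stay within 0.3 kcal/mol; of the 136 pairs whose gap is called in electronic energy, the order in the zero-point-corrected energy is the same in 118, the reverse in none and too close to call in 18; the count takes in this pair too.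

Turning to a further pair of the class, the gap in the zero-point-corrected energy is usually found within 0.3 kcal/mol of the gap in electronic energy; a single barrier is another matter: its median move, 2.5 kcal/mol, is at least twice the gap's, 0.2 kcal/mol; these numbers leave aside how near the harmonic treatment comes to the truth.

This pair's own move of the gap, 0.5 kcal/mol, lies beyond the 0.3 kcal/mol that covers eight cases of ten; the 1,3-dioxolan-2-yl member has the lower barrier in electronic energy and in the zero-point-corrected energy alike: the order holds.

How often such an estimate holds was counted on some computed cases of the class; for further cases it may hold less often.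

On the same geometries the more reliable ωB97M-V/def2-TZVP gives electronic barriers of 23.3 kcal/mol for the 1,3-dioxolan-2-yl member and 30.2 kcal/mol for the 2-pyridyl member.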